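`O=[C:3]([N:7]=[N+:8]=[N-:6])[C:5]1(c2ncco2)CCC1>>[N:6]#[N:8].O=[C:3]=[N:7][C:5]1(c2ncco2)CCC1`

`O=[C:3]([N:7]=[N+:8]=[N-:6])[C:5]1(C2OCCO2)CCC1>>[N:6]#[N:8].O=[C:3]=[N:7][C:5]1(C2OCCO2)CCC1`

The two reactions shown share their class: either one, taken from left to right as drawn, is a Curtius rearrangement.

One group differs between the two structures, and it stands on C5. The oxazol-2-yl member has there a five-membered ring holding one oxygen and one nitrogen, joined through the ring carbon between those two atoms. The 1,3-dioxolan-2-yl member has there a saturated five-membered ring holding two oxygens, again joined through the ring carbon between them. On the left-hand side of each reaction stands one molecule, an acyl azide: C5, a carbon of a four-membered ring, carries the carbonyl carbon C3, and C3 carries the azide chain of N7, N8 and N6. On the right-hand side stand two molecules: dinitrogen, made of N6 and N8, and an isocyanate, in which C5 carries N7 and N7 carries C3. In both members, the new bond is C5-N7, while C5-C3 and N7-N8 are gone. C3-N7 is drawn single on the left and double on the right; N8-N6 is drawn double on the left and triple on the right. On both sides, the varied group is bonded directly to C5, an atom whose bonds change.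

A difference of 1.0 kcal/mol or less is too close to call; above that, the lower reaction energy is the more negative or less positive one; the structures of reactants and products were optimised once, in the gas phase, and both media use them; the level B3LYP-D3(BJ)/def2-SVP and electronic energy are common to the four reaction energies; either member's reaction energy is a difference between the separate, relaxed molecules of the two sides: right-hand side less left-hand side.

The reaction energies in the gas phase are -44.5 kcal/mol (the oxazol-2-yl member) and -48.7 kcal/mol (the 1,3-dioxolan-2-yl member); the difference comes to 4.2 kcal/mol, and the lower value belongs to the 1,3-dioxolan-2-yl member.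

The oxazol-2-yl member's reaction energy in a conductor-like polarizable continuum model of toluene amounts to -43.9 kcal/mol, the 1,3-dioxolan-2-yl member's to -47.9 kcal/mol, so that the 1,3-dioxolan-2-yl member lies 4.0 kcal/mol lower.

Run the 1,3-dioxolan-2-yl member's reaction forwards and the oxazol-2-yl member's backwards, on paper: the energy of that exchange is the 1,3-dioxolan-2-yl member's reaction energy less the oxazol-2-yl member's.

As the medium changes, the oxazol-2-yl member's reaction energy shifts by +0.6 kcal/mol, the 1,3-dioxolan-2-yl member's by +0.8 kcal/mol; the difference reads -4.2 kcal/mol in the gas phase and -4.0 kcal/mol in the conductor-like model of toluene and so changes by 0.2 kcal/mol.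

The count for this class covers 297 pairs built from 203 reactions: the median shift of a reaction energy is 0.3 kcal/mol in size, the median change of a difference 0.2 kcal/mol; eight in ten differences change by 0.5 kcal/mol or less; 148 pairs can be ranked in the gas phase, and in the conductor-like model of toluene the ranking is unchanged in 139, reversed in none and lost, as too close, in 9; this pair was itself counted.

If the pair is a new one of this class, take the difference as it stands in the gas phase and use that value in the conductor-like model of toluene: eight pairs out of ten stay within 0.5 kcal/mol; the ranking is kept in 139 of 148 ranked pairs; single reaction energies are shifted more, but less than twice as much: 0.3 kcal/mol against 0.2 kcal/mol in the median; what is measured is the change of medium, not the error of the continuum model.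

In this pair the difference changes by 0.2 kcal/mol, within the rule's 0.5 kcal/mol; in the gas phase as in the conductor-like model of toluene, the lower reaction energy belongs to the 1,3-dioxolan-2-yl member.

How often such an estimate holds was counted on some computed cases of the class; for further cases it may hold less often.

With the geometries unchanged, a better level, ωB97M-V/def2-TZVP, gives gas-phase reaction energies of -54.0 kcal/mol for the oxazol-2-yl member and -58.1 kcal/mol for the 1,3-dioxolan-2-yl member.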